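The trimethylsilyl member is drawn as `C[Si](C)(C)[C@H:9]1[CH:6]=[CH:4][O:8]1>>C[Si](C)(C)/[CH:9]=[CH:6]/[CH:4]=[O:8]`, and the 4-pyridyl member as `c1cc([C@H:9]2[CH:6]=[CH:4][O:8]2)ccn1>>c1cc(/[CH:9]=[CH:6]/[CH:4]=[O:8])ccn1`. Read from left to right, both reactions drawn here are of one class: each is a four-electron ring opening of a 2H-oxete. The single change between the two structures is the group on C9: a trimethylsilyl group, bound through its silicon, in the trimethylsilyl member, and a 4-pyridyl group, bound through the ring carbon opposite the ring nitrogen, in the 4-pyridyl member. Each reactant is a four-membered ring of O8, C4, C6 and C9. O8 is bonded to C4 and to C9, C4-C6 is drawn as the double bond of the ring, and C6-C9 is drawn as a single bond. C9 is a stereocentre and carries one hydrogen besides the group, which therefore stands directly on a reacting atom, one that gives up its bond to O8. In both reactions O8-C9 breaks and the ring opens. No bond forms between atoms that were not already joined. As drawn, O8-C4 rises to a double bond, C6-C9 rises to a double bond, and C4-C6 drops to a single bond. Each product is an open-chain aldehyde, with O8 on the carbonyl carbon C4 and a trans double bond between C6 and C9. The geometries come from B3LYP-D3(BJ)/def2-SVP for both kinds of energy, the harmonic frequencies from the same level; the numbers compared are barriers at B3LYP-D3(BJ)/def2-SVP in the gas phase; which barrier is the lower is said only for gaps over 1.0 kcal/mol; either member's barrier starts from the reactant at its lowest located minimum; a free energy here means 298.15 K and an ideal gas at 1 atm for every molecule. The trimethylsilyl member comes to a barrier of 25.4 kcal/mol in electronic energy, the 4-pyridyl member to one of 18.9 kcal/mol: the 4-pyridyl member has the lower one, by 6.5 kcal/mol. The barriers in free energy are 23.1 kcal/mol for the trimethylsilyl member and 18.0 kcal/mol for the 4-pyridyl member, a gap of 5.1 kcal/mol with the 4-pyridyl member as the lower. The change from electronic energy to free energy moves the trimethylsilyl member's barrier by -2.3 kcal/mol and the 4-pyridyl member's by -0.9 kcal/mol; the gap between the two, counted as the 4-pyridyl member's barrier less the trimethylsilyl member's, changes from -6.5 kcal/mol to -5.1 kcal/mol, by 1.4 kcal/mol. Taking the counted pairs of the class together, 368 pairs of 264 reactions, the same change of the kind of energy moves a barrier by 1.9 kcal/mol in the median and a pair's gap by 0.4 kcal/mol, sizes without sign; eight of ten gaps move by 1.0 kcal/mol or less; the order that is called in electronic energy, in 296 pairs, stands in free energy in 282, is turned round in none and is too close to call in 14; this pair is one of those counted. Where a further pair of the class comes in, the gap in free energy is estimated as the gap in electronic energy, plus or minus 1.0 kcal/mol in eight cases of ten; a barrier by itself moves by 1.9 kcal/mol in the median, at least twice as far as a gap (0.4 kcal/mol); how true the harmonic treatment is lies outside these numbers. This pair's gap moves by 1.4 kcal/mol, beyond the 1.0 kcal/mol that eight of ten keep; the order of the two holds, with the 4-pyridyl member the lower in electronic energy as in free energy.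

How often such an estimate holds was counted on some computed cases of the class; for further cases it may hold less often.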